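Read from the drawn structures, the reactant `CN(N)/[C:4](C)=[CH:5]\[NH2:8]` holds a double bond between C4 and C5. C4 bears a methyl group and the nitrogen of a methylated hydrazine unit. C5 bears the hydrogen H5 and the amino nitrogen N8. The product `CN(N)[CH:4](C)[C-:5]=[NH2+:8]` keeps every heavy atom where it was. H5 alone changes its place.

The bookkeeping of the step is short. The bond C5-H5 breaks, and the bond C4-H5 forms. C4-C5 drops to a single bond, and N8-C5 rises to a double bond. In the product as drawn, C5 carries a formal negative charge and N8 a formal positive one, while the reactant is drawn with no formal charges at all. The hydrogen passes between two carbons that are themselves bonded, so at the saddle point the reacting atoms C4, C5 and H5 form a ring of three atoms.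

Two questions are open for this case. How high is the barrier for such a shift, and how much does the number move when the same stationary points are evaluated with other methods? A convention comes before any energy: the level is B3LYP-D3(BJ)/def2-SVP in the gas phase and the energies are given in electronic energy, unless something else is named; a barrier is counted from the minimum at the reactant end of the path.

With the functional and the basis set of the geometries, the calculation gives a 59.2 kcal/mol barrier in electronic energy above the minimum at the reactant end of the path at B3LYP-D3(BJ)/def2-SVP in the gas phase. The accompanying energy change of the step is a reaction energy of 33.9 kcal/mol in electronic energy between the minima at the two ends of the path at B3LYP-D3(BJ)/def2-SVP in the gas phase.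

The closest variant keeps functional and basis set and omits the dispersion correction. For it the calculation gives a 59.0 kcal/mol barrier in electronic energy above the minimum at the reactant end of the path at B3LYP/def2-SVP//B3LYP-D3(BJ)/def2-SVP in the gas phase, along with a reaction energy of 34.2 kcal/mol in electronic energy between the minima at the two ends of the path at B3LYP/def2-SVP//B3LYP-D3(BJ)/def2-SVP in the gas phase. As to the weight of that correction, at B3LYP-D3(BJ)/def2-SVP, in electronic energy, the D3(BJ) dispersion term moves the barrier, counted from the minimum at the reactant end of the path, by 0.2 kcal/mol, which counts as about the same.

The remaining variant changes both the functional and the basis set. Here the calculation gives a 57.4 kcal/mol barrier in electronic energy above the minimum at the reactant end of the path at ωB97M-V/def2-TZVP//B3LYP-D3(BJ)/def2-SVP in the gas phase. For the energy change of the step it gives a reaction energy of 31.1 kcal/mol in electronic energy between the minima at the two ends of the path at ωB97M-V/def2-TZVP//B3LYP-D3(BJ)/def2-SVP in the gas phase. What this case shows for the barrier is one shift at one saddle point: going from B3LYP-D3(BJ)/def2-SVP to ωB97M-V/def2-TZVP//B3LYP-D3(BJ)/def2-SVP, in electronic energy in the gas phase, lowers the barrier, counted from the minimum at the reactant end of the path, by 1.8 kcal/mol.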